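`O=[C:4]([N:3]=[N+:1]=[N-:9])[c:5]1cccnc1>>[N:9]#[N:1].O=[C:4]=[N:3][c:5]1cccnc1`

`N#Cc1cc[c:5]([C:4](=O)[N:3]=[N+:1]=[N-:9])cc1>>N#Cc1cc[c:5]([N:3]=[C:4]=O)cc1.[N:1]#[N:9]`

Taken from left to right as drawn, the one reaction is a Curtius rearrangement and so is the other.

The single change between the two structures is the group on C4: a pyridine ring in the 3-pyridyl member, a benzene ring carrying a cyano group in the 4-cyanophenyl member. On the left-hand side of each reaction stands one molecule, an acyl azide, with C4 as the carbonyl carbon and the chain N3, N1, N9 attached to it. On the right-hand side stand two molecules: dinitrogen, made up of N1 and N9, and an aryl isocyanate, in which the ring is attached through N3 to C4. In both reactions the right-hand side has a new bond, C5-N3. C5-C4 and N3-N1 are lost. C4-N3 rises to a double bond. N1-N9 is drawn double on the left-hand side and triple on the right-hand side. The ring atom C5 is itself an atom whose bonds change, and it belongs to the changed group: on the left-hand side this group sits on C4, on the right-hand side on N3. The atoms that tell the two members apart stand in or on the ring, away from C5. In the 3-pyridyl member the ring nitrogen is separated from C5 by one ring carbon; in the 4-cyanophenyl member the cyano group sits on the ring carbon across from C5.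

The same structures, those optimised in the gas phase, are used in both media; the level B3LYP-D3(BJ)/def2-SVP and electronic energy are common to the four reaction energies; lower means further towards the negative; at 1.0 kcal/mol or less apart, two reaction energies are too close to call; both reaction energies are defined alike: the difference between the separate, relaxed molecules of the two sides, with the left-hand side subtracted.

The reaction energies in the gas phase are -44.5 kcal/mol (the 3-pyridyl member) and -45.1 kcal/mol (the 4-cyanophenyl member), 0.6 kcal/mol from each other: no lower member is named.

In a conductor-like polarizable continuum model of acetonitrile, -43.9 kcal/mol is computed as the reaction energy of the 3-pyridyl member, -45.0 kcal/mol as that of the 4-cyanophenyl member: a difference of 1.1 kcal/mol, and the 4-cyanophenyl member lies lower.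

The difference, the 4-cyanophenyl member's reaction energy less the 3-pyridyl member's, is itself a reaction energy: that of a formal exchange, the 4-cyanophenyl member's reaction run forwards and the 3-pyridyl member's run backwards.

The 3-pyridyl member's reaction energy shifts by +0.6 kcal/mol between the gas phase and the conductor-like model of acetonitrile; the 4-cyanophenyl member's shifts by +0.1 kcal/mol: the difference goes from -0.6 kcal/mol to -1.1 kcal/mol, a change of 0.5 kcal/mol.

Within the class (297 counted pairs from 203 reactions), by size, reaction energies shift by 0.6 kcal/mol in the median and differences change by 0.4 kcal/mol; eight in ten differences change by no more than 0.9 kcal/mol; for the 148 pairs that can be ranked in the gas phase, the ranking in the conductor-like model of acetonitrile is the same in 124, reversed in none and too close to call in 24; this pair was itself counted.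

On a further pair from this class, estimate the difference in the conductor-like model of acetonitrile by the one in the gas phase; eight times out of ten the two lie within 0.9 kcal/mol; the lower member stays the lower in 124 of 148 pairs that can be ranked; single reaction energies are shifted more, but less than twice as much: 0.6 kcal/mol against 0.4 kcal/mol in the median; the counts compare one setting with the other and give no verdict on the continuum model.

For this pair the rule is off by 0.5 kcal/mol, a miss within the 0.9 kcal/mol that covers eight pairs in ten; and a ranking is possible in the conductor-like model of acetonitrile (the 4-cyanophenyl member lower) but not in the gas phase.

How often such an estimate holds was counted on some computed cases of the class; for further cases it may hold less often.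

B3LYP-D3(BJ)/def2-SVP puts the gas-phase reaction energies too high: on the same geometries ωB97M-V/def2-TZVP gives -53.0 kcal/mol for the 3-pyridyl member and -54.0 kcal/mol for the 4-cyanophenyl member.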